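Which bonds are new and which are gone in the step `C/[N:9]=[C:8](\C)[O:5][C:2](=O)c1ccoc1>>C[N:9]([C:8](C)=[O:5])[C:2](=O)c1ccoc1`, and what sits at the reacting atoms?

The step drawn here, read from left to right, is a Mumm rearrangement.

C8 and N9 each carry a methyl group. C2 is a carbonyl carbon bonded to a furan ring, through a ring carbon that has no bond to the ring oxygen. The left side is an isoimide: O5 is the bridge between C8 and C2, with two carbon neighbours, and C8 and N9 share a double bond, which leaves N9 with two carbon neighbours as well, C8 and its methyl carbon. The right side is an imide and an isomer of the left side. Here N9 is the bridge, with three carbon neighbours: its methyl carbon, the carbonyl carbon C2 and C8. C8 and its methyl group and O5 make up an acetyl group on N9, and O5 has C8 as its one neighbour. The new bond is N9-C2. The O5-C2 bond is lost, as C2 passes from O5 to N9. C8-O5 rises to a double bond. C8-N9 drops to a single bond.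

Both levels are run on one set of geometries, from B3LYP-D3(BJ)/def2-SVP; by reaction energy is meant the difference between the reactant and the product, each at its lowest located minimum; all energies are electronic energies in the gas phase. From B3LYP-D3(BJ)/def2-SVP to B3LYP-D3(BJ)/def2-TZVP this step's reaction energy goes from -16.4 kcal/mol to -14.5 kcal/mol; that is a shift of +1.9 kcal/mol. Within the class, over 147 counted steps, the median shift is +2.1 kcal/mol and eight of ten fall between +1.2 kcal/mol and +2.8 kcal/mol; this step, one of those counted, lies inside that span. As to a further step of the class, add 2.1 kcal/mol to its reaction energy at B3LYP-D3(BJ)/def2-SVP to estimate the one at B3LYP-D3(BJ)/def2-TZVP, usually to within 0.9 kcal/mol (how far that span reaches from its median); the margin is on the shift between the two levels alone, not on how accurate either level is. This step by the rule: -16.4 kcal/mol plus 2.1 kcal/mol comes to -14.3 kcal/mol, against -14.5 kcal/mol at B3LYP-D3(BJ)/def2-TZVP, a gap of 0.2 kcal/mol, inside the margin.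

How often such an estimate holds was counted on some computed cases of the class; for further cases it may hold less often.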